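Let us put both molecules on the board and begin with what the forecaster thought on seeing them. The forecaster pictured the aldehyde carbonyl slipping into the bond between the imine carbon and the amide carbon, all within one small ring of reacting atoms. It reasoned that trading one sigma bond and one pi bond for two new sigma bonds in this way would demand much distortion. The carbonyl carbon would have to pyramidalize, it argued, and the old carbon-carbon bond would have to stretch before the new bonds give much back. The forecaster thought that the amide group, the imine nitrogen and the methyl group would help the polar side of the exchange, but it expected that this help would leave the barrier high. For the geometry, the forecaster expected the breaking bond to be stretched beyond a normal single bond yet still uncleaved. It expected the new carbon-carbon bond to be still long, since it thought that carbon-carbon formation would trail the attack by oxygen. The forecaster judged bond making and bond breaking to be about equally advanced, so it expected a transition state in the middle of the path.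

Now we name things properly. For the labels, partner A is `[H]/N=[CH:8]\[C:9](N)=O`, which bears C8 and C9, and partner B is `C[CH:2]=[O:7]`, which bears C2 and O7. On the drawn structures, C2-C9 forms, O7-C8 forms, and C9-C8 breaks. The product is `[H]/N=[CH:8]\[O:7][CH:2](C)[C:9](N)=O`, in which O7 and C2 stand between the two carbons that used to be neighbours. The reacting atoms C2, O7, C8 and C9 close a ring of four atoms at the transition state.

We turn to the geometry of the saddle point, bond by bond. For the new carbon-carbon contact the optimised structure has a C2-C9 distance of 2.07 Å at the transition state, on its way to a C2-C9 distance of 1.54 Å at the product end of the path. The blind forecast of 2.05 Å for C2-C9 at the transition state came out 0.02 Å too short, which counts as a hit. Next we look at the bond that has to go. It starts from a C9-C8 distance of 1.52 Å at the reactant end of the path, and the saddle point shows a C9-C8 distance of 2.04 Å at the transition state. On this second distance, the forecast of 1.95 Å for C9-C8 came out 0.09 Å too short, which counts as a hit. The third side of the ring is the contact from oxygen to the imine carbon, for which the calculation finds an O7-C8 distance of 1.84 Å. The motion across the top is marked by a single imaginary frequency of 934i cm-1.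

How high does all this sit? A word on conventions before we write an energy on the board: the level is B3LYP-D3(BJ)/def2-SVP in the gas phase and the energies are given in electronic energy, unless something else is named; a barrier is counted from the separated molecules. The climb comes out as a barrier in electronic energy above the separated molecules at B3LYP-D3(BJ)/def2-SVP in the gas phase that comes to 72.7 kcal/mol. The blind forecast of 54.0 kcal/mol for the barrier in electronic energy above the separated molecules at B3LYP-D3(BJ)/def2-SVP in the gas phase came out 18.7 kcal/mol too low.

What remains is the question of where along the path the saddle point lies. We need bond orders for that, and the bond orders are of Wiberg's kind, in the IAO basis and the charges are IAO charges. Going round the ring, C2-C9 stands at 37% of its change in bond order at the transition state, and O7-C8 stands at 38% of its change in bond order. For the bond being given up, C9-C8 stands at 64% of its change in bond order. By this measure bond breaking is further along than bond making, whereas the forecaster had expected the two to be about equally advanced. For the carbonyl bond itself the computed structure has a bond order of 1.33 for C2-O7. In the mean, the three forming and breaking bonds have made 46% of their change in bond order on average, and the calculation attaches a synchronicity of 0.81 at the transition state. As to the position of the saddle point, the blind forecast that the transition state would be central holds: this is a central transition state.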